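Which bonds between the named atoms have to be made and broken in `C1CC[Se:5]C1.FC(F)(F)[C:6](=[O:3])[O:4][OH:1]>>C1CC[Se:5](=[O:1])C1.FC(F)(F)[C:6]([OH:3])=[O:4]`? As drawn, from left to right, this step is an oxidation of a selenide to the selenoxide by a peracid. Two bonds form, Se5-O1 and H1-O3, and two break, O1-H1 and O1-O4.

What are the two molecules on the left? The selenide `C1CC[Se:5]C1` is a five-membered ring of four carbons and one selenium atom, Se5, and both neighbours of Se5 are ring methylene carbons. The peracid `FC(F)(F)[C:6](=[O:3])[O:4][OH:1]` has a trifluoromethyl group on C6. That carbon also bears O3, drawn with a double bond, and O4, drawn with a single bond. O4 is joined to O1, and O1 carries H1.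

What stands on the right? The selenoxide `C1CC[Se:5](=[O:1])C1` has O1 drawn with a double bond to Se5, which now has three neighbours. The acid `FC(F)(F)[C:6]([OH:3])=[O:4]` is trifluoroacetic acid, with the former H1 on O3.

Where do the transferred atoms go, and what happens at C6? O1 passes from O4 to Se5. H1 passes from O1 to O3. At C6 the two oxygens exchange their drawn roles: O4-C6 rises to a double bond, and C6-O3 drops to a single bond.

A reaction energy is the difference between the separate, relaxed molecules of the two sides; one set of geometries, optimised at B3LYP-D3(BJ)/def2-SVP, serves both levels; electronic energies in the gas phase are used throughout. This step's reaction energy is -26.8 kcal/mol at B3LYP/def2-SVP and -27.7 kcal/mol at B3LYP-D3(BJ)/def2-SVP: a shift of -0.9 kcal/mol. Within the class, over 47 counted steps, shifts run from -1.8 kcal/mol to -0.9 kcal/mol in eight cases of ten, with a median of -1.1 kcal/mol; this step, one of those counted, lies at the upper end of that span. On a further step of the class, the estimate of the reaction energy at B3LYP-D3(BJ)/def2-SVP is the value at B3LYP/def2-SVP less 1.1 kcal/mol, allowing 0.7 kcal/mol, as far as that span reaches from the median; that margin is on the change of level alone; the margin, 0.7 kcal/mol, is more than half of the median's 1.1 kcal/mol: the rule tells which way the reaction energy shifts rather than by how much. Applied to this step, the rule turns -26.8 kcal/mol into -27.9 kcal/mol (less 1.1 kcal/mol); the value computed at B3LYP-D3(BJ)/def2-SVP is -27.7 kcal/mol, a gap of 0.2 kcal/mol, inside the margin; if the 1.1 kcal/mol is left out, the gap comes to 0.9 kcal/mol.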